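The structure is `Cc1ccc(-c2noc(C[S:6][c:8]3nc[c:7](-[c:10]4ccncc4)[n:9]3-[c:3]3[cH:1]ccc[c:4]3[CH3:5])n2)cc1`. The walk starts at the methyl group of the tolyl ring, at the far left of the drawing. The tolyl ring is bonded directly to an oxadiazole ring, which holds one oxygen and two nitrogens. From that ring a methylene group leads to S6, and S6 joins an imidazole ring at C8. A pyridine ring is attached through C10 to C7 of the same imidazole. N9 lies between C8 and C7 and is bonded to C3 of a second benzene ring, whose neighbouring ring atoms are C1 and C4. The moving part is N9-C3, the single link between the imidazole and this benzene ring. The step is the passage of two linked aromatic rings through a common plane. Of the four atoms beside the axis, C8 bears a sulfur substituent, C7 bears an aryl ring, C4 bears a methyl group and C1 bears a hydrogen. In the flat form C8 lines up with C1, and C7 with C4. The coordinates and energies rest on a neural network potential, OrbMol v2.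

The forecaster began from the crowding on both sides of N9-C3 and judged that conjugation across the bond could not compete with steric repulsion. It therefore placed the start near perpendicular, leaning a little toward the sulfur and hydrogen side, as the methyl and the pyridyl were unequal partners. In the passage it took the methyl against the pyridyl ipso carbon as the harsh contact, eased by the pyridyl turning its face to the methyl and by the splayed exocyclic bonds of the five-membered ring. The sulfur, it reasoned, was large, yet its long bonds and soft bending left the contact with the hydrogen tolerable. It also pictured the exocyclic angles at N9 and C3 opening and the rings puckering, which kept the transition state from being truly flat. Relaxation of this kind, in its view, held the barrier high but not extreme for a single ortho methyl.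

The potential stands in for ωB97M-V with def2-TZVPD. The geometry of the path comes first, and the energies follow. The angle between the two ring planes goes from about 80° in the starting form to 12° at the top of the barrier and to about 65° in the final form. For the twist at the start the guess, 80°, equals what was computed. In the starting form N9-C3 is 1.43 Å, at the top of the barrier 1.46 Å, in the final form 1.43 Å, and the angle N9-C3-C4 is 118° in the starting form, 127° at the top of the barrier and 120° in the final form. The torsion angle C8-N9-C3-C4 measures -179° at the top of the barrier. Where C8 passes C1, S6···H1 closes to 2.34 Å at the top of the barrier, and where C7 passes C4, C10···H5 closes to 2.43 Å at the top of the barrier. A turn about S6-C8 comes with the motion, and C7-C10 turns as well on the way. Energies are gas-phase electronic energy, measured from the first minimum. The path crosses a saddle point 31.7 kcal/mol above the start. The path started from one initial conformer. On the barrier the forecaster gave 22.0 kcal/mol, which is 9.7 kcal/mol too low. The end lies 1.4 kcal/mol above the start. The profile also gives 30.3 kcal/mol for the reverse step. The passage with C8 facing C4 was not computed.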